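Notes for later, on one ring closure. Bonds to make and break, reading `C[C:8]#[N+:2][CH2-:9].COB(OC)[C:6]#[CH:7]>>COB(OC)[C:6]1=[CH:7][C:8](C)=[N:2][CH2:9]1` from left to right: C8-C7 forms, C9-C6 forms, and no bond breaks outright. Two multiple bonds give up order: C8-N2 drops to a double bond, and C7-C6 drops to a double bond. C9-N2 is drawn as a single bond on both sides, so I give it no word of change here.

Now the two molecules. In `C[C:8]#[N+:2][CH2-:9]` the chain runs from a methyl group through C8 and N2 to C9. C8 and N2 share a triple bond, N2 carries a formal positive charge, and C9 is a methylene end with a formal negative charge. This molecule offers three atoms, with a carbon at each end and N2 in the middle. In `COB(OC)[C:6]#[CH:7]`, C6 and C7 share a triple bond; C6 carries the boron with its two methoxy groups, and C7 carries the terminal hydrogen. This one offers two neighbouring carbons.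

Which end meets which? The labels say it: C8, with the methyl group, joins C7, the carbon with the hydrogen, and C9 joins C6, the carbon with the boron. Three atoms and two atoms make the five-membered ring of `COB(OC)[C:6]1=[CH:7][C:8](C)=[N:2][CH2:9]1`. Going round it: C6, C7, C8, N2, C9, and back to C6. C6 and C7 are joined by a double bond, as are C8 and N2, and C9 is now a ring methylene between N2 and C6. The boron group stays on C6, the methyl group stays on C8, and the formal charges of the chain are gone.

At the transition state the reacting atoms form a ring of five atoms. How high is that saddle point?

No structure was relaxed in a solvent: each number there rests on single points at the gas-phase geometries and is set against the gas phase; energies are electronic, at B3LYP-D3(BJ)/def2-SVP, the barrier counted from the complex of the two partners; 0.5 kcal/mol or less counts as about the same. The calculation gives this ring closure a barrier of 4.3 kcal/mol in the gas phase. The conductor-like model lowers the barrier by 0.5 kcal/mol in acetonitrile and lowers it by 0.3 kcal/mol in toluene: both count as about the same as in the gas phase. SMD lowers the barrier by 0.1 kcal/mol in acetonitrile and raises it by 0.1 kcal/mol in toluene: both count as about the same as in the gas phase. Which of the two continuum models is used, the conductor-like one or SMD, moves the barrier by no more than 0.5 kcal/mol for either solvent. By charge is meant the IAO charge. The labelled atoms are C8, N2 and C9 of the chain and C6 and C7 of the alkyne, and at them C8-C7 and C9-C6 form, C8-N2 and C7-C6 each drop to a double bond, and C9-N2 is drawn single on both sides. The labelled atoms bear about as much charge, whatever its sign, at the transition state as at the reactant end of the path. In every 100 steps computed alike whose labelled atoms bear about as much charge, signs aside, at the transition state, acetonitrile in the conductor-like model lowers the barrier in 51, raises it in 16 and leaves it about the same in 33: this step belongs to the 33 with about the same barrier; in SMD acetonitrile leaves this step's barrier about the same.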